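The groups at the reacting atoms can be read straight from the reaction as drawn: `CC(=O)[N-:8]/[N+:3](C)=[N:7]/C.COC[CH:5]=[CH2:6]>>COC[C@H:5]1[N:7](C)[N:3](C)[N:8](C(C)=O)[CH2:6]1`. The azimine `C/[N:7]=[N+:3](\C)[N-:8]C(C)=O` is an open chain of three nitrogens, N8, N3 and N7. Its end atom N8 carries an acetyl group and the formal negative charge. Its central atom N3 carries a methyl group and the formal positive charge. Its other end, N7, carries a methyl group and is joined to N3 by a double bond. The alkene `[CH2:6]=[CH:5]COC` has two different ends: C5 bears one hydrogen and a methoxymethyl group, whose oxygen stands one carbon away from C5, and C6 is a methylene end with two hydrogens.

As drawn, from left to right, this step is a 1,3-dipolar cycloaddition of an azimine to an alkene.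

Two bonds form, and each joins an end of the nitrogen chain to a carbon of the alkene. N7-C5 is the new bond from the methyl-bearing end of the chain to the substituted carbon. N8-C6 is the new bond from the acetyl-bearing end of the chain to the methylene carbon. In the same step N7-N3 drops to a single bond, and C5-C6 drops to a single bond. No bond breaks outright: every neighbour drawn in the reactants is still there in the product.

The product `COC[C@@H:5]1[CH2:6][N:8](C(C)=O)[N:3](C)[N:7]1C` is a saturated five-membered ring of three nitrogens in a row and two carbons. Going round it, N7 stands between N3 and C5, and N8 stands between N3 and C6. The drawing of the product has no formal charge on N8 or N3. Every group of the reactants stays where it was: the acetyl group on N8, a methyl group on each of N3 and N7, and the methoxymethyl group on C5. C6 remains a methylene group, now lying in the ring. C5 keeps its one hydrogen and is a stereocentre, drawn with one configuration. The calculation takes this step through a transition state of endo shape and follows the path from that saddle point down to both ends.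

A bond's progress is the share made of its change in Wiberg bond order from end to end of the path; the energies, electronic, in the gas phase, at B3LYP-D3(BJ)/def2-SVP, count from the complex of the two partners. 14.5 kcal/mol up to the saddle point, -27.0 kcal/mol from end to end of the path. The saddle point has N7-C5 at 2.18 Å (bond order 0.38) and N8-C6 at 2.05 Å (bond order 0.41). 40%: so far, on the mean, the two forming bonds have come at the saddle point; over 45 steps of the class, computed alike, the median is 39%, and the middle eight tenths run from 35% to 41%: this step lies at the upper edge of that span, within a point of its end. Up to a reaction energy of -26.9 kcal/mol, their median, these steps make up the more downhill half, with saddle points at a median of 38%; the other half at 40%: in this class the bonds have come less far at the saddle points of the more downhill steps; this step is of the more downhill half. Three classes computed alike, in the order of their median reaction energies, each with that median and with the median of how far the bonds have come at its saddle points: a 1,3-dipolar cycloaddition of an azomethine imine to an alkyne, 57 steps: -58.7 kcal/mol, 24%; this step's class, 45 steps: -26.9 kcal/mol, 39%; a loss of carbon monoxide from a furan-2,3-dione to an alpha-oxoketene, 158 steps: +18.8 kcal/mol, 69%. On a next step of this step's class allow for 4 points to either side of the class's median: eight of ten or more of its steps lie within that; less far the more downhill that next step is.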